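The open-chain partner `Cl[C:8]([CH:2]=[CH2:6])=[CH2:9]` has four carbons in a row, C6, C2, C8 and C9, drawn with double bonds C6-C2 and C8-C9. C8 bears a chlorine; C6 and C9 are methylene ends. The other partner `O=C1CC[CH:7]=[C:5]1Br` is a ring of five carbons with a carbonyl group. Its double bond is C5-C7; C5 bears a bromine and stands next to the carbonyl carbon, while C7 bears a hydrogen and is linked to a ring methylene.

Which bonds must change to reach `O=C1CC[C@@H:7]2[CH2:9][C:8](Cl)=[CH:2][CH2:6][C@:5]12Br`? C6-C5 forms and C9-C7 forms. C2-C8 rises to a double bond. C6-C2, C8-C9 and C5-C7 each drop to a single bond. The chlorine then stands on the new double bond, and the bromine stands on a carbon shared by both rings of the product.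

What does the saddle point look like? The reacting atoms C6, C2, C8, C9, C7 and C5 form a ring of six atoms there, and the approach is exo. This saddle point and the minima on both sides were optimised at B3LYP-D3(BJ)/def2-SVP in the gas phase. Each other level named below enters as a single point on those structures.

How is an energy to be read from here on? The convention: unless something else is named, an energy here is an electronic energy at B3LYP-D3(BJ)/def2-SVP in the gas phase, and a barrier is counted from the separated molecules.

What does a change of level do to the barrier of this one step? Two other levels are at hand.

For one of them, set against B3LYP-D3(BJ)/def2-SVP, M06-2X/def2-TZVP//B3LYP-D3(BJ)/def2-SVP raises the barrier, counted from the separated molecules, by 6.3 kcal/mol, both in electronic energy in the gas phase.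

For the other, set against B3LYP-D3(BJ)/def2-SVP, ωB97X-D/def2-TZVP//B3LYP-D3(BJ)/def2-SVP raises the barrier, counted from the separated molecules, by 7.7 kcal/mol, both in electronic energy in the gas phase.

How high, then, is the barrier at each level? In the same order, keeping the structures of the saddle point and of the minima on both sides as B3LYP-D3(BJ)/def2-SVP gave them, the barrier in electronic energy above the separated molecules in the gas phase is 14.7 kcal/mol at B3LYP-D3(BJ)/def2-SVP, 21.1 kcal/mol at M06-2X/def2-TZVP and 22.5 kcal/mol at ωB97X-D/def2-TZVP.

What does the step give back once both new bonds are closed? At the geometry's own level the calculation finds a -44.8 kcal/mol reaction energy in electronic energy between the separate, relaxed molecules of the two sides at B3LYP-D3(BJ)/def2-SVP in the gas phase. The first single-point level has a -42.6 kcal/mol reaction energy in electronic energy between the separate, relaxed molecules of the two sides at M06-2X/def2-TZVP//B3LYP-D3(BJ)/def2-SVP in the gas phase. The second comes out with a -43.4 kcal/mol reaction energy in electronic energy between the separate, relaxed molecules of the two sides at ωB97X-D/def2-TZVP//B3LYP-D3(BJ)/def2-SVP in the gas phase.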